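Seen for the first time, the step is this: `C[SiH:4](C)[C@@H:9]1[CH:7]=[CH:5][CH:2]=[C:8]1c1cccc(Cl)c1>>C[SiH:4](C)[C@:8]1(c2cccc(Cl)c2)[CH:9]=[CH:7][CH:5]=[CH:2]1`.

The forecaster thought first of the silicon, which it pictured leaving C9 for the neighbouring ring carbon C8. In the reactant the dimethylsilyl group stands on C9, the saturated carbon of the five-membered ring, and the chlorophenyl ring stands on C8. The double bonds lie between C7 and C5 and between C2 and C8. In the product the silicon and the aryl group share C8, and the double bonds lie between C9 and C7 and between C2 and C5. Si4-C8 forms and Si4-C9 breaks. As drawn, from left to right, this step is a [1,5]-sigmatropic shift of a silyl group around a cyclopentadiene ring.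

Which way should the energy lean? The forecaster reasoned that conjugation between the chlorophenyl ring and the diene stabilised the reactant. It reasoned that the product would lose that conjugation at the quaternary carbon C8. The forecaster concluded that the step would be uphill.

What of the barrier? The forecaster judged that the lost conjugation and the quaternary centre would raise the barrier of the shift.

And the saddle point? The forecaster pictured the silicon bridging C8 and C9 with both bonds stretched. The forecaster inferred that an uphill step should have a late transition state resembling the product. It expected Si4-C8 to be already shorter than Si4-C9 there.

Now the calculation. How high is the climb? Barriers are counted from the minimum at the reactant end of the path; unless something else is named they are given in electronic energy, in the gas phase, at ωB97M-V/def2-TZVP//B3LYP-D3(BJ)/def2-SVP. The step comes with a reaction energy in electronic energy between the minima at the two ends of the path at ωB97M-V/def2-TZVP//B3LYP-D3(BJ)/def2-SVP in the gas phase that comes to 5.2 kcal/mol. For the climb itself the calculation gives a barrier in electronic energy above the minimum at the reactant end of the path at ωB97M-V/def2-TZVP//B3LYP-D3(BJ)/def2-SVP in the gas phase that comes to 15.0 kcal/mol. The blind forecast of 19.0 kcal/mol for the barrier in electronic energy above the minimum at the reactant end of the path at ωB97M-V/def2-TZVP//B3LYP-D3(BJ)/def2-SVP in the gas phase came out 4.0 kcal/mol too high.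

How long is the breaking bond at the saddle point? The reactant structure has Si4-C9 measuring 1.94 Å at the reactant end of the path, and the optimised saddle point has Si4-C9 measuring 2.21 Å at the transition state. The forecast of 2.42 Å for Si4-C9 came out 0.21 Å too long.

The forming bond comes next. The product structure has Si4-C8 measuring 1.97 Å at the product end of the path, and the saddle point shows Si4-C8 measuring 2.22 Å at the transition state. The forecast of 2.30 Å for Si4-C8 came out 0.08 Å too long, which counts as a hit.

The bonding itself is the next question. In what follows, by bond order is meant the Wiberg bond order in the IAO basis, by charge the IAO charge, at B3LYP-D3(BJ)/def2-SVP. The two bonds to silicon show an Si4-C8 bond order of 0.36 at the transition state and an Si4-C9 bond order of 0.39. In the ring, the same structure has a C9-C7 bond order of 1.36 and a C2-C5 bond order of 1.46. Beside them stand a C8-C2 bond order of 1.29 and a C5-C7 bond order of 1.43.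

Charge comes next, on the carbon that the silicon leaves. The reactant structure carries -0.36 e on C9 at the reactant end of the path, and the saddle point carries -0.24 e on C9 at the transition state. On the carbon that receives the silicon, the reactant structure has -0.02 e on C8 at the reactant end of the path, and the saddle point has -0.09 e on C8 at the transition state. The silicon itself has 0.97 e on Si4 at the reactant end of the path, and then 1.00 e on Si4 at the transition state.

How far along is the path at that point? The path has a single stage. Si4-C8 stands at 50% of its change in bond order at the transition state, and Si4-C9 stands at 53% of its change in bond order. The two forming and breaking bonds have made 51% of their change in bond order on average. The blind forecast that the transition state would be late does not hold: this is a central transition state.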